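Read the structures as drawn, and ask what sits on the reacting atoms: `c1(-c2o[cH:4][c:3](C(OCc3ccccc3)=O)n2)cc(ccc1)OC.[CH3:6]>>O1[C@@H:4]([C:3](C(=O)OCc2ccccc2)N=C1c1cccc(c1)OC)[CH3:6]`. C4 carries one hydrogen and is bonded to the ring oxygen. C3 carries the ester group and is bonded to the ring nitrogen. C6 is the carbon of the methyl radical. The aryl group stands on the ring carbon between nitrogen and oxygen. The bond C4-C6 forms, and C3-C4 drops to a single bond. What happens here is an attack of a small carbon radical at a carbon of a five-membered aromatic ring.

What should such a change cost? The forecaster judged this ring to be among the weakest aromatic rings. It reasoned that giving up the ring's aromatic character should cost little. It expected the ester group and the ring nitrogen to stabilise the radical at C3 strongly. The forecaster concluded that the step should be clearly exothermic, with an early transition state and a long forming bond. The forecaster thought the methyl radical fairly nucleophilic and the ring a reasonably good partner; it expected a low electronic barrier. It reasoned that joining two molecules into one would lose translational and rotational entropy; it expected that loss to lift the free energy barrier well above the electronic one.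

How far apart are C4 and C6 in the transition state? The computed structure has C4-C6 of length 2.31 Å in the transition state and C3-C4 at 1.37 Å in the transition structure. The forecast of 2.30 Å for C4-C6 proved 0.01 Å too short. What do the two sides of the step show for these bonds? The computation returns a C3-C4 distance of 1.35 Å at the reactant end, next to C3-C4 at 1.50 Å at the product end and C4-C6 at 1.52 Å in the path's last minimum.

How high is the barrier? For the energies, gas-phase free energy (low modes treated after Grimme, 298 K, 1 atm) is meant, measured from the separated molecules. Coordinates and energies stem from a neural network potential named OrbMol v2. The step has a 14.0 kcal/mol barrier. The blind forecast of 14.5 kcal/mol for the barrier lay 0.5 kcal/mol too high. One question remains: where does the step finish? The calculation reports a -23.9 kcal/mol reaction energy between the isolated, relaxed molecules of both sides. The barrier comes from one starting conformer. The potential approximates ωB97M-V in def2-TZVPD. The energy of the separated reactants was raised by four tenths of a kcal/mol, a shift fitted to DFT on like steps.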